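What changes in this step, bond by bond, and how high is its barrier?

The two atoms to watch in `C/[N:2]=[CH:6]/[N-:9][N+:7]#[C:4]c1ccccc1F>>C[n:2]1[cH:6][n:9][n:7][c:4]1-c1ccccc1F` are N2 and C4: N2 carries a methyl group, and C4 carries an ortho-fluorophenyl ring. The step drawn here, read from left to right, is a ring closure of an N-imidoyl nitrile imine to a 4H-1,2,4-triazole.

Now follow the open chain of the reactant from one end to the other. N2 is joined by a double bond to C6, and C6 bears one hydrogen. C6 is joined by a single bond to N9, the atom with the formal negative charge. N9 is bonded to N7, the atom with the formal positive charge, and N7 is joined by a triple bond to C4. The new bond is C4-N2, and it closes the chain into a ring. The product has a five-membered ring and carries no formal charges. In a Kekulé drawing of that ring, C6-N2 drops to a single bond, N9-C6 rises to a double bond, and C4-N7 drops to a double bond. N2 now bears its methyl group, C6 and C4, and C4 bears its aryl ring, N7 and N2.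

In this class one molecule passes through the saddle point; level, geometries and harmonic frequencies: B3LYP-D3(BJ)/def2-SVP, gas phase; both barriers count from the reactant at its lowest located minimum. A barrier with zero-point energy is the electronic barrier plus the change in the energy that vibrations retain at absolute zero. This step's barrier: 6.4 kcal/mol in electronic energy, 6.0 kcal/mol with zero-point energy; the correction is -0.4 kcal/mol. In the 65 steps counted for this class the median correction is -0.5 kcal/mol, four in five from -0.6 kcal/mol to -0.4 kcal/mol; this step's correction lies at the upper end of that range. For a further step of the class: its electronic barrier less 0.5 kcal/mol, margin 0.1 kcal/mol: enough in at least four of five counted steps. The rule's answer for this step is 5.9 kcal/mol, the calculated barrier 6.0 kcal/mol; they part by 0.1 kcal/mol: inside the margin.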